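Which bonds have to be made and which have to be broken in `C1C[N+:6]([O-:3])=[CH:2]C1.FC(F)(F)[C:5]#[N:7]>>FC(F)(F)[C:5]1=[N:7][C@@H:2]2CCC[N:6]2[O:3]1`?

As drawn, from left to right, this step is a 1,3-dipolar cycloaddition of a nitrone to a cyano group.

Two bonds have to be made, C2-N7 and O3-C5, and each joins an atom of one molecule to an atom of the other. No bond has to be broken outright: C2-N6 drops to a single bond, and N7-C5 drops from a triple to a double bond.

Now take the molecules one at a time. On the left stand two of them. The nitrone is a five-membered ring of four carbons and one nitrogen. In it, N6 carries a formal positive charge, O3 carries a formal negative charge, and C2 bears one hydrogen. The other molecule is trifluoroacetonitrile, and its C5 bears the trifluoromethyl group.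

On the right stands one molecule, a bicycle of two five-membered rings that share one bond. The ring that is new runs through O3, C5, N7, C2 and N6. The formal charges of the nitrone are gone, with N6 and O3 both neutral as drawn. C2 has become a stereocentre, and the product is drawn with one configuration there.

The geometries, the harmonic frequencies and the energies all come from one level, B3LYP-D3(BJ)/def2-SVP in the gas phase; both reaction energies are differences between the separate, relaxed molecules of the two sides, product side less reactant side; the class is one in which two molecules become one; 298.15 K, every species an ideal gas at 1 atm; the entropy term means minus the temperature times the entropy of the product side less that of the reactant side, so lost entropy shows as a plus.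

For this step the calculation gives a reaction energy of -33.5 kcal/mol in electronic energy and of -17.7 kcal/mol in free energy: its correction is +15.8 kcal/mol.

By itself the entropy term is +13.2 kcal/mol: of two molecules' translation and rotation only one molecule's is left in the product; beside the entropy term stands +2.6 kcal/mol of zero-point energy and thermal enthalpy.

Taking every class together, over 30,148 computed steps in which two molecules become one, none larger than 28 non-hydrogen atoms, the median of the corrections is +18.1 kcal/mol and four in five fall between +16.0 kcal/mol and +19.8 kcal/mol; for a similar step of a class not counted here the rule by the count of molecules says: add 18.1 kcal/mol to its electronic reaction energy; margin 2.1 kcal/mol. That count is mostly of cycloadditions, though, and a whole class of any kind can lie outside its margin, often at about 15 kcal/mol.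

The 69 steps counted for this class have their median correction at +16.5 kcal/mol, and four in five of the corrections lie between +15.8 kcal/mol and +17.2 kcal/mol; the step told here stands at the lower end of that range.

On a further step of the class the estimate of the reaction energy in free energy is its electronic reaction energy plus 16.5 kcal/mol, with a margin of 0.7 kcal/mol (how far that range reaches from its median: at least four in five of the counted steps stay within that margin); the two margins come from how far the corrections scatter; the error of the level itself is in neither.

The rule by the count of molecules, worked on this step, gives -15.4 kcal/mol where the calculation has -17.7 kcal/mol: 2.3 kcal/mol apart, outside that rule's margin of 2.1 kcal/mol.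

The class's rule, worked likewise: -33.5 kcal/mol plus 16.5 kcal/mol gives -17.0 kcal/mol, and that lies 0.7 kcal/mol from the computed -17.7 kcal/mol, inside the class's margin of 0.7 kcal/mol; here the class's rule comes nearer.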